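`CS/[CH:3]=[CH:8]/[CH:1]=[CH2:6].FC[CH:9]=[O:5]`

The single change between the two reactions lies in the aldehyde partner. Its carbonyl carbon, C9, is joined to a methylene carbon, and that methylene carbon bears a fluorine atom in the fluoro member, `O=CCF`, and a methoxymethyl group in the methoxymethyl member, `COCCC=O`. The other partner in both is the diene `C=C/C=C/SC`, and the fluoro member runs as `CS/[CH:3]=[CH:8]/[CH:1]=[CH2:6].FC[CH:9]=[O:5]>>CS[C@H:3]1[CH:8]=[CH:1][CH2:6][C@@H:9](CF)[O:5]1`. Two bonds form: C6-C9 joins the methylene end of the diene to the carbonyl carbon, and C3-O5 joins the sulfur-bearing carbon to the carbonyl oxygen. A six-membered ring closes, in which C1-C8 rises to a double bond, C6-C1 and C8-C3 drop to single bonds, and C9-O5 drops to a single bond. The varied group stands on no reacting atom: the methylene carbon that bears it is next to C9, and O5 lies on the other side of C9.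

Two questions are open. How high is the barrier in each member? And does the change show at C6-C9, the bond at C9, at C3-O5, the bond at the oxygen, or at both?

Here the level is ωB97M-V/def2-TZVP//B3LYP-D3(BJ)/def2-SVP in the gas phase, energies are told in electronic energy and a barrier is measured from the separated molecules, save where something else is named. Computed from the optimised structures, from the methoxymethyl member to the fluoro member the barrier in electronic energy above the separated molecules at ωB97M-V/def2-TZVP//B3LYP-D3(BJ)/def2-SVP in the gas phase goes down by 5.6 kcal/mol, from 22.4 kcal/mol to 16.8 kcal/mol.

Each member passes through an endo transition state, with six reacting atoms in its ring. The bond at C9 stands next to the change, and the question goes there: how long is C6-C9 in each structure? The optimised structures have 1.91 Å for C6-C9 and 2.27 Å for C3-O5 at the transition state of the fluoro member, and 1.92 Å for C6-C9 and 2.23 Å for C3-O5 at the transition state of the methoxymethyl member. By bond order is meant the Wiberg bond order in the IAO basis, at B3LYP-D3(BJ)/def2-SVP. The two members are about the same in the C6-C9 distance, the share of its change in bond order that C6-C9 has made and the share of its change in bond order that C3-O5 has made, all at the transition state.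

What of C3-O5, the bond at the oxygen, reached through C9? Set side by side, C3-O5 at the transition state of the fluoro member, 2.27 Å, is longer than that bond at the transition state of the methoxymethyl member, 2.23 Å. Which of the two new bonds has come further in each structure? In the optimised geometries, at the transition state of the fluoro member, C3-O5 is less advanced than C6-C9, and at the transition state of the methoxymethyl member, C3-O5 is less advanced than C6-C9. Along the path, the transition state is early in both members.

Where does the step end? The calculation finds that the reaction energy in electronic energy between the separate, relaxed molecules of the two sides at ωB97M-V/def2-TZVP//B3LYP-D3(BJ)/def2-SVP in the gas phase for the methoxymethyl member, -25.8 kcal/mol, is higher than that for the fluoro member, -30.2 kcal/mol.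

And the two barriers at the level used for the geometries? In the calculation, the barrier in electronic energy above the separated molecules at B3LYP-D3(BJ)/def2-SVP in the gas phase for the methoxymethyl member, 17.3 kcal/mol, is higher than that for the fluoro member, 10.7 kcal/mol.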